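I have the step `[H]/N=C\[CH:4]([NH:3]C)[NH:2][CH2:1]C>>[H]/N=C\[CH:4]=[N:2]\[H].C[NH:3][CH2:1]C`: which bonds change, and how high is its barrier?

Start with the bonds to be made and broken: C1-N3 forms, C1-N2 breaks, N3-C4 breaks, and C4-N2 rises to a double bond. The class of this step gathers steps that start from one molecule, drawn from a public data set and recomputed at one level, in each of which, as here, a carbon-nitrogen bond forms, two carbon-nitrogen bonds break and a carbon-nitrogen single bond becomes a double bond. The class takes in which changing bonds share an atom and leaves out all else in a structure; in size the members go up to 10 non-hydrogen atoms.

The reactant is one open-chain molecule built around C4. C4 carries one hydrogen, the two nitrogens N2 and N3, and a carbon that is double-bonded to a nitrogen with its own hydrogen. N3 bears a methyl group and one hydrogen, and N2 bears one hydrogen and an ethyl group through its methylene carbon C1. N2 therefore stands between C1 and C4, and C4 stands between N2 and N3. At the saddle point the reacting atoms C1, N2, C4 and N3 form a ring of four atoms. No atom carries a formal charge on either side of the arrow. Of the two products, one has a new double bond from C4 to N2, on the carbon next to the existing carbon-nitrogen double bond. The other is a secondary amine, with the new bond from N3 to C1.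

One level throughout, B3LYP-D3(BJ)/def2-SVP, gas phase, geometries and harmonic frequencies included; in this class one molecule passes through the saddle point; each barrier is taken from the minimum at the reactant end of the path. The energy that vibrations keep at absolute zero, the zero-point energy, differs between starting point and saddle point: that difference is added to the electronic barrier. This step's barrier: 80.2 kcal/mol in electronic energy, 77.2 kcal/mol with zero-point energy; the correction is -3.0 kcal/mol. 156 of this class's steps give a median correction of -2.5 kcal/mol; their middle four fifths span -3.6 kcal/mol to -1.6 kcal/mol; the step told here lies inside that range. With 2.5 kcal/mol taken off, the electronic barrier met the barrier with zero-point energy within 1.1 kcal/mol in at least four of five counted steps; the same serves for a further step of the class. Checked on this step itself: 77.7 kcal/mol from the rule, 77.2 kcal/mol from the calculation, a distance of 0.5 kcal/mol, inside the margin.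

How often such an estimate holds was counted on some computed cases of the class; for further cases it may hold less often.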